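How high is the barrier of this one step? I write the reaction out: `CC(C)(C)O[C@@:6](Oc1ccccc1)([N@@H+:10](CCC(F)(F)F)Cc1cc([C@]2(C)CCSC(N)=N2)c(F)cc1F)[O-:4].c1ccc[nH:5][c:11]1=[O:1]>>CC(C)(C)O[C@:6](Oc1ccccc1)([OH:4])[N:10](CCC(F)(F)F)Cc1cc([C@]2(C)CCSC(N)=N2)c(cc1F)F.c1cc[c:11]([OH:1])[n:5]c1`. I take the substrate. C6 carries a tert-butoxy group, a phenoxy group, O4 and N10. O4 bears a formal negative charge. N10 bears a formal positive charge, H10, a trifluoropropyl chain and a fluorinated benzyl group. Now the pyridone. The ring of the pyridone has six atoms. N5 carries H5. C11 is bonded to N5 and carries O1 as a carbonyl oxygen. On the product side, the former H5 stands on O4 and the former H10 stands on O1. N5 carries no hydrogen there, and N10 carries no charge. H5 is bonded to N5 in the pyridone and H10 to N10 in the substrate, so each partner gives up one hydrogen and receives one. Each hydrogen leaves a nitrogen and arrives at an oxygen. Two bonds form: O4-H5 and H10-O1. Two bonds break: N10-H10 and N5-H5. O1-C11 turns into a single bond.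

In kind, the step is a proton relay via 2-pyridone which converts a zwitterionic tetrahedral adduct into the neutral one.

How long are the four bonds at the saddle point? Which hydrogen stands nearer to its new oxygen? And how do C6-O4 and O1-C11 look there?

I begin with the two bonds that break. The reactant has N10-H10 at 1.04 Å at the reactant end and an N5-H5 distance of 1.04 Å at the path's start. Now the transition state. N10-H10 at the transition state, 1.09 Å, is shorter than N5-H5, 1.35 Å. On the oxygen side, H10-O1 at the saddle, 1.54 Å, is longer than O4-H5, 1.15 Å. The products have O4-H5 measuring 0.99 Å in the path's last minimum and an H10-O1 distance of 0.99 Å at the end of the path.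

I turn to a second measure of the same picture, and the Wiberg bond orders come from GFN2-xTB. The optimised structure has O4-H5 with a bond order of 0.50 at the saddle point and H10-O1 with a bond order of 0.16 for the two new bonds. The two bonds that break have N10-H10 with a bond order of 0.73 and N5-H5 with a bond order of 0.36. For the remaining pair, I read C6-O4 with a bond order of 1.14 and O1-C11 with a bond order of 1.40.

Now the question I opened with. For energies, barriers start from the reactant-side minimum, as gas-phase electronic energy, unless noted; in that minimum the molecules lie together as one complex. A neural network potential named OrbMol v2 supplied both energies and geometries. For this step, the computation finds a barrier that comes to 5.7 kcal/mol. Where does the step finish? I come out with a reaction energy that comes to -1.4 kcal/mol from one end of the path to the other, where the products remain together as one complex. A single initial conformer lies behind the barrier. The potential approximates ωB97M-V with def2-TZVPD. To agree with DFT on like steps, the energy of the saddle point was lowered by three tenths of a kcal/mol.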